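Start with what hangs on the reacting atoms in `CC(C)/[CH:6]=[CH:8]/[O:2][CH2:4]/[CH:9]=[CH:1]\C`. The chain of interest runs C6, C8, O2, C4, C9, C1. C6 and C8 make up the alkene on one side of the ether oxygen O2, and C6 carries an isopropyl group. C4 is the methylene carbon on the other side of O2. It is joined to the alkene made of C9 and C1, and C1 carries a methyl group. In the product `CC(C)[C@@H:6]([C@H:1](C)[CH:9]=[CH2:4])[CH:8]=[O:2]` the isopropyl-bearing carbon and the methyl-bearing carbon are neighbours, C8 is an aldehyde carbon and C4 is the end of a vinyl group.

The bookkeeping can be read from the drawings. C6-C1 forms. O2-C4 breaks. C8-O2 rises to a double bond, and so does C4-C9. C6-C8 drops to a single bond, and C9-C1 does too. At the transition state the reacting atoms form a ring of six atoms, and its shape is a boat.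

What would one expect from the structures alone? The forecaster reasoned that this is a single pericyclic event, so it expected one transition state and nothing to stop at along the way. The forecaster pictured the isopropyl and methyl groups getting in each other's way in the boat, so the joining of the two substituted carbons should be resisted. It reasoned that the carbon-oxygen bond would stretch before the carbon-carbon bond made headway, and it thought that the oxygen could steady the charge developing on its own fragment. The forecaster judged the reaction to give off only a little energy, so the transition state should sit about midway. For the barrier, the forecaster thought of the plain chair version as a baseline, and it expected a boat penalty and the two alkyl groups to add to that.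

Now the path itself, from the ether end to the aldehyde end. Two conventions are needed for it: the bond orders are of Wiberg's kind, in the IAO basis and the charges are IAO charges, and what follows is electronic energy at B3LYP-D3(BJ)/def2-SVP in the gas phase wherever nothing else is named, with each barrier counted from the minimum at the reactant end of the path.

The place to look at the start is the gap between the two substituted carbons and the state of the ether link. 3% into the stretch of the path in which the bonds change, the electronic energy at B3LYP-D3(BJ)/def2-SVP in the gas phase stands at 17.8 kcal/mol above the minimum at the reactant end of the path; C6-C1 is 2.77 Å long (bond order 0.02), O2-C4 is 1.54 Å long (0.84).

Where is the top of the hill? The transition state comes at 38% of the stretch of the path in which the bonds change. At that summit the calculation gives a barrier in electronic energy above the minimum at the reactant end of the path at B3LYP-D3(BJ)/def2-SVP in the gas phase that comes to 31.3 kcal/mol. A single-point energy on the same geometry yields a barrier in electronic energy above the minimum at the reactant end of the path at ωB97M-V/def2-TZVP//B3LYP-D3(BJ)/def2-SVP in the gas phase that comes to 37.7 kcal/mol. On the height of the hill, the blind forecast of 33.0 kcal/mol for the barrier in electronic energy above the minimum at the reactant end of the path at B3LYP-D3(BJ)/def2-SVP in the gas phase lies 1.7 kcal/mol over the calculated value and counts as a hit.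

Beyond the summit the same two distances are worth checking again. 73% into the stretch of the path in which the bonds change, the electronic energy at B3LYP-D3(BJ)/def2-SVP in the gas phase stands at 19.5 kcal/mol above the minimum at the reactant end of the path; C6-C1 is 2.04 Å long (bond order 0.68), O2-C4 is 2.38 Å long (0.07).

Which of the two bonds moves when? O2-C4 reaches half of its change at 31% of the stretch of the path in which the bonds change, and C6-C1 reaches half of its change at 57% of that stretch. Turning to the sequence: the blind forecast that O2-C4 would change before C6-C1 along the path holds: along the path O2-C4 changes before C6-C1.

The forecast that the path would run in one stage holds: along the path the bonds change in one stage.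

As to where the summit sits among the bond changes, the forecast that the transition state would be central holds: judged by how far the bond changes have come, the transition state is central.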